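What sits on the reacting atoms as drawn? The reaction is `C[N:9](C)[CH:3](N)/[CH:8]=[N:6]\O>>C[N:9](C)[CH:8]1[N:6](O)[CH:3]1N`. C3 is a saturated carbon that bears one hydrogen and two nitrogen groups: the dimethylamino group, joined through N9, and a primary amino group. Its neighbour C8 carries one hydrogen and stands in a double bond to N6. N6 bears a hydroxyl group, so this end of the reactant is an oxime. N9 carries two methyl groups and no hydrogen, and no atom on either side has a formal charge.

The steps of its class are taken from two public data sets and computed anew: those in which the same pattern of bonds between the same elements forms, breaks and changes in order.

Which bonds change between these atoms? Two bonds form and one breaks. C3-N9 breaks, and N9-C8 forms, so the dimethylamino group passes from C3 to its neighbour C8. C3-N6 forms as well, and C8-N6 drops to a single bond.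

What shape do the reacting atoms take at the saddle point? There, C3, N9, C8 and N6 form a ring of four atoms.

What stays as it was? C3 and C8 remain bonded to each other, and each keeps its hydrogen. The amino group stays on C3, the hydroxyl group stays on N6, and the two methyl groups stay on N9. No hydrogen changes its atom, so reactant and product are isomers.

What is new in the product? It holds a three-membered ring, an aziridine, made of two carbons and one nitrogen. N6 now bears the hydroxyl group and both ring carbons, and C8 now bears the dimethylamino group.

Both barriers are electronic energies in the gas phase, counted from the minimum at the reactant end of the path, on geometries from B3LYP-D3(BJ)/def2-SVP.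

+0.3 kcal/mol: by so much this step's barrier moves from B3LYP/def2-SVP, 55.3 kcal/mol, to B3LYP-D3(BJ)/def2-SVP, 55.6 kcal/mol.

Over 101 steps of the class, computed alike, that change has a median of -0.6 kcal/mol; its middle eight tenths run from -1.7 kcal/mol to +0.2 kcal/mol: this step lies over the upper end of that span.

The barrier at B3LYP/def2-SVP with the class's median added came within 1.1 kcal/mol of the barrier at B3LYP-D3(BJ)/def2-SVP in eight of ten or more of these steps: allow for as much on a next step of the class.

For this step the sum is 54.7 kcal/mol and the barrier at B3LYP-D3(BJ)/def2-SVP 55.6 kcal/mol: 0.9 kcal/mol apart, within the allowance; the allowance is the longer of the span's two sides, so a step beyond the span's nearer end can still lie within the allowance; with nothing added the two barriers lie 0.3 kcal/mol apart; this step is one of the 101 steps counted.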